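Which bonds change in this five-membered ring with two carbonyl groups, and how high is its barrier?

Start with what the drawing shows in `C[N:5]1[C:2](=[O:1])[C:8](=[O:10])[CH:3]=[C:7]1c1cccnc1`. The ring has five atoms: N5, C2, C8, C3 and C7, closed by the bond between C7 and N5. A methyl group sits on N5, and that nitrogen bears no hydrogen. Next to it stands C2, which carries O1 as a carbonyl oxygen, so N5 and C2 make up an amide link. C2 is bonded directly to C8, which carries O10 as a second carbonyl oxygen, so the two carbonyl carbons are neighbours. C8 is also bonded to C3, which bears one hydrogen and a double bond to C7. C7 carries a pyridine ring, attached through one of its carbons, and is bonded to N5.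

The whole step as drawn is `C[N:5]1[C:2](=[O:1])[C:8](=[O:10])[CH:3]=[C:7]1c1cccnc1>>C/[N:5]=[C:7](\c1cccnc1)[CH:3]=[C:8]=[O:10].[C-:2]#[O+:1]`.

The step drawn here, read from left to right, is a loss of carbon monoxide from a pyrrole-2,3-dione to an imidoylketene.

Read the changes off the labels. C2 has two ring bonds, and both are lost: N5-C2 breaks and C2-C8 breaks. These are the two bonds that break, and no bond forms between atoms that were unbonded. C2 and O1 stay bonded to each other and stand apart as `[C-:2]#[O+:1]`, where C2-O1 is drawn as a triple bond, with a formal negative charge on C2 and a formal positive charge on O1. In the reactant that bond is drawn double. The five-membered ring is gone, and what remains is the open chain `C/[N:5]=[C:7](/[CH:3]=[C:8]=[O:10])c1cccnc1`. In it N5-C7 rises to a double bond, so N5, with its methyl group, is an imine nitrogen, and C7 bears the pyridine ring. C3-C7 drops to a single bond. C8-C3 rises to a double bond, so C8 is the central carbon of a ketene, doubly bonded to both C3 and O10. C8-O10 is drawn as a double bond on both sides of the arrow.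

Counted from the reactant at its lowest located minimum; in this class one molecule passes through the saddle point; all at B3LYP-D3(BJ)/def2-SVP, geometries and harmonic frequencies too, as an ideal gas at 298.15 K and 1 atm.

The Gibbs free energy of activation is the electronic barrier plus the changes in zero-point energy and thermal enthalpy, plus the entropy term, which is minus the temperature times the change in entropy.

This reaction's barrier: 45.0 kcal/mol in electronic energy, 40.3 kcal/mol in free energy; the correction is -4.7 kcal/mol.

The entropy term alone comes to -2.0 kcal/mol: a single molecule keeps its translation and nearly all its rotation on the way to the saddle point.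

Four in five of 176 counted reactions of the class show a correction from -5.5 kcal/mol to -4.2 kcal/mol, median -4.8 kcal/mol; here it lies inside that range.

What to try on a further reaction of the class: take off 4.8 kcal/mol, allow a margin of 0.7 kcal/mol; at least four cases in five stayed inside that.

For this reaction the median correction gives 40.2 kcal/mol, the computed barrier 40.3 kcal/mol: a gap of 0.1 kcal/mol, inside the margin.

How often such an estimate holds was counted on some computed cases of the class; for further cases it may hold less often.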